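Take the drawing and look first at what sits on the reacting atoms: `FC(F)[C:1]#[N+:5][S-:6].CC[C:2](C1CC1)=[O:9]>>CC[C@:2]1(C2CC2)[S:6][N:5]=[C:1](C(F)F)[O:9]1`. Partner A is `FC(F)[C:1]#[N+:5][S-:6]`, which bears C1, N5 and S6, and partner B is `CC[C:2](=[O:9])C1CC1`, which bears C2 and O9. You see a difluoromethyl group on C1, and C1 is triply bonded to N5. N5 carries a formal plus charge, and S6, the end atom of that chain, carries the formal minus charge. On the other molecule, C2 is a ketone carbon with an ethyl group and a cyclopropyl ring attached, and O9 is its carbonyl oxygen.

The step drawn here, read from left to right, is a 1,3-dipolar cycloaddition of a nitrile sulfide to a carbonyl group.

What has to happen to the bonds? Two bonds form: C1-O9 and S6-C2. Count round the ring in the product and you reach five members. In the same step, C1-N5 drops to a double bond and O9-C2 drops to a single bond. That leaves you with several open questions. How long are the new bonds at the transition state? How far has each one come? Which partner gives electrons? What does it cost to bend each partner into shape? And how high is the barrier?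

Go to the saddle point. The optimised structure has 1.88 Å for C1-O9 and 2.73 Å for S6-C2 at the transition state. Compare the ends of the path, where the ring is closed: there you find a C1-O9 distance of 1.36 Å at the product end of the path and an S6-C2 distance of 1.90 Å.

Now for bond orders. The bond orders are of Wiberg's kind, in the IAO basis and the charges are IAO charges, at B3LYP-D3(BJ)/def2-SVP. The saddle point carries a C1-O9 bond order of 0.35 at the transition state and an S6-C2 bond order of 0.28. It also has a C1-N5 bond order of 2.20 and an O9-C2 bond order of 1.48. How far along is that? C1-O9 stands at 34% of its change in bond order, and S6-C2 stands at 31% of its change in bond order. At the transition state, C1-O9 and S6-C2 are about equally far along. Where does the saddle point lie on the path? The transition state is early, and the path runs in one stage.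

Which partner gives electrons? The calculation places a net charge of 0.01 e on partner A at the transition state and a net charge of -0.01 e on partner B at the transition state.

Now you can ask for energies. The level is PBE0-D3(BJ)/def2-TZVP//B3LYP-D3(BJ)/def2-SVP in the gas phase and the energies are given in electronic energy with zero-point energy, unless something else is named; a barrier is counted from the complex of the two partners. For this step the calculation gives a 13.6 kcal/mol barrier in electronic energy with zero-point energy above the complex of the two partners at PBE0-D3(BJ)/def2-TZVP//B3LYP-D3(BJ)/def2-SVP in the gas phase.

What about the bending? The electronic distortion energy of partner B at B3LYP-D3(BJ)/def2-SVP in the gas phase, 7.6 kcal/mol, is smaller than that of partner A, 19.4 kcal/mol. Counted from the separated molecules, the balance looks like this: the 19.4 kcal/mol of electronic energy to distort partner A, the 7.6 kcal/mol of electronic energy to distort partner B and the electronic interaction energy of -23.7 kcal/mol between them add up to the barrier of 3.3 kcal/mol in electronic energy above the separated molecules at B3LYP-D3(BJ)/def2-SVP in the gas phase.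

Where does the step end? Its closing figure is a -28.1 kcal/mol reaction energy in electronic energy with zero-point energy between the minima at the two ends of the path at PBE0-D3(BJ)/def2-TZVP//B3LYP-D3(BJ)/def2-SVP in the gas phase.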